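Which bonds between labelled atoms have to be made and broken in `C[C:9](/[CH:5]=[C:1](/OC(F)(F)F)[CH:7]=[CH2:3])=[C:4]=O>>C[C:9]1=[CH:5][C:1](OC(F)(F)F)=[CH:7][CH2:3][C:4]1=O`, and what stands at those atoms?

The step drawn here, read from left to right, is a six-electron ring closure of a dienylketene to a cyclohexa-2,4-dienone.

The new bond is C4-C3, and no pair of atoms loses its bond altogether. The left-hand molecule is an open chain. In it C4 is the central carbon of a ketene, doubly bonded to its oxygen and to C9, and a single bond joins C9 to C5. C5-C1 is a double bond, C1-C7 a single bond, and C7-C3 a double bond that ends in a methylene group. The right-hand molecule is a six-membered carbocycle that holds a ketone. In it C4 is the ketone carbon, bonded to C3 and C9. C4-C9 drops to a single bond, C5-C1 drops to a single bond, and C7-C3 drops to a single bond. C9-C5 rises to a double bond, and C1-C7 rises to a double bond. C3 becomes a ring methylene group with two hydrogens, bonded to C4 and C7. C9 carries a methyl group, and C1 carries a trifluoromethoxy group through its oxygen. C5 and C7 carry one hydrogen each.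

Both levels are run on one set of geometries, from B3LYP-D3(BJ)/def2-SVP; a reaction energy is the difference between the reactant and the product, each at its lowest located minimum; all energies are electronic energies in the gas phase.

This step's reaction energy reads -29.4 kcal/mol at M06-2X/def2-TZVP and -31.3 kcal/mol at ωB97M-V/def2-TZVP: a shift of -1.9 kcal/mol.

In this class, with 127 steps counted, the same change of level shifts the reaction energy by -2.3 kcal/mol in the median, by -3.1 kcal/mol to -1.8 kcal/mol in eight of ten; among those counted, this step lies inside that span.

For a further step in this class, its reaction energy at M06-2X/def2-TZVP less 2.3 kcal/mol stands for the one at ωB97M-V/def2-TZVP; the margin is 0.8 kcal/mol (how far the span above reaches from its median); what the margin covers is the shift's spread among the counted steps, not the error of either level.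

This step by the rule: -29.4 kcal/mol less 2.3 kcal/mol comes to -31.7 kcal/mol; the value computed at ωB97M-V/def2-TZVP is -31.3 kcal/mol, a gap of 0.4 kcal/mol, inside the margin.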